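`C[Si](C)(C)O[C@H:9]1[CH2:1][CH2:8][C:6]1=O`

C8-C1 and C9-C6 are the bonds to find in `C[Si](C)(C)O[C@H:9]1[CH2:1][CH2:8][C:6]1=O>>C[Si](C)(C)O[CH:9]=[CH2:1].O=[C:6]=[CH2:8]`. The step drawn here, read from left to right, is a [2+2] cycloreversion of a cyclobutanone to a ketene and an alkene. Both are single bonds of the four-membered ring, and they share no atom: C8-C1 joins the two methylene carbons, while C9-C6 joins the carbonyl carbon to the oxygen-bearing ring carbon. Each of the four ring carbons therefore gives up one ring bond. The left side is one molecule, a cyclobutanone. Its C9, next to the carbonyl carbon C6, carries a trimethylsilyloxy group and one hydrogen, and it is the one stereocentre drawn on that side. The right side is two molecules. C6 and C8 make up the ketene, with the carbonyl oxygen on C6 and with C8 as the methylene end; C8-C6 rises to a double bond. C9 and C1 make up the other product, a trimethylsilyl vinyl ether; C1-C9 rises to a double bond. C1 is the methylene end of that alkene, and the silyl ether oxygen sits on C9, which is a stereocentre on the left side only. The right side has no bond between atoms that were unbonded on the left, and the two products share no atom.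

Everything here is at B3LYP-D3(BJ)/def2-SVP in the gas phase, the geometries and harmonic frequencies too; both reaction energies are differences between the separate, relaxed molecules of the two sides, product side less reactant side; throughout this class one molecule becomes two. In electronic energy the reaction energy is 24.5 kcal/mol, with zero-point energy 19.6 kcal/mol: this step's correction comes to -4.9 kcal/mol. Zero-point energy is what vibrations hold even at absolute zero; two molecules made from one have fewer vibrations together than the one had. Leaving the class aside and counting all 8,144 computed steps in which one molecule becomes two, none larger than 24 non-hydrogen atoms, the corrections centre on a median of -3.8 kcal/mol, with four in five between -5.0 kcal/mol and -2.4 kcal/mol; where no class is known, take 3.8 kcal/mol off the electronic reaction energy and keep a margin of 1.4 kcal/mol. For the 53 steps counted in this class alone the correction has a median of -4.6 kcal/mol and spans -5.0 kcal/mol to -4.4 kcal/mol in four cases of five; this step's own correction lies inside that range. The reaction energy with zero-point energy of a further step of this class is estimated by its electronic reaction energy less 4.6 kcal/mol, the margin being 0.4 kcal/mol, that range's farthest reach from its median; the margins told here describe the correction's spread, not the reaction energy's accuracy. Here the rule by the count of molecules yields 20.7 kcal/mol and the calculation 19.6 kcal/mol: a gap of 1.1 kcal/mol, inside that rule's margin of 1.4 kcal/mol. With the class known, 24.5 kcal/mol less 4.6 kcal/mol comes to 19.9 kcal/mol, which leaves 0.3 kcal/mol to the computed 19.6 kcal/mol, inside the class's margin of 0.4 kcal/mol; the nearer estimate is the class's.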